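What could the forecaster see, and what stayed hidden? It had the two drawn molecules, the product, the list of changing bonds, the method and the medium. It had no energy, no length and no bond order from the calculation.

The structures come before anything else. Partner A is `N#CC[N:9]=[N+:3]=[N-:7]`, which bears N3, N7 and N9, and partner B is `[CH2:1]=[C:2](C)NC(C)=O`, which bears C1 and C2. The labelled reaction is `N#CC[N:9]=[N+:3]=[N-:7].CC(=O)N[C:2](C)=[CH2:1]>>CC(=O)N[C@@:2]1(C)[N:7]=[N:3][N:9](CC#N)[CH2:1]1`. As drawn, N9-C1 forms and N7-C2 forms, and the product holds a ring of five atoms. N9 carries the cyanomethyl group. C1 is the methylene end of the alkene, and C2 carries a methyl group and the acetamido nitrogen.

From this the forecaster reasoned that the acetamido nitrogen pushes electron density onto C1. It reasoned that the filled alkene orbital would donate into the empty azide orbital, which it mistakenly pictured as largest on N9 rather than on the terminal nitrogen, N7. The contact between N9 and C1 was therefore expected to be the strongest one at the saddle point and already fairly short. The forecaster thought that C2 would be hard to reach and partly positive, so that its bond to N7 should stay long. On the barrier, the forecaster argued that the cyanomethyl group and the acetamido group should both help the orbital interaction. It reasoned that making a quaternary carbon at C2 and losing the conjugation of the acetamido nitrogen with the alkene would cost something. The forecaster judged that azide cycloadditions are not fast by nature, and a moderate barrier was what it guessed. With one bond pictured as advanced and the other as only starting, the forecaster concluded that the transition state would be central.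

What has to be known first? Whether the saddle point is a proper one, and how many stages the path has. The optimised transition structure, in which the reacting atoms form a ring of five atoms, has a single imaginary frequency of 428i cm-1, and the path has a single stage.

How long is the contact at the methylene end? The calculation finds N9-C1 at 2.10 Å at the transition state. The forecast of 2.10 Å for N9-C1 came out exactly right, which counts as a hit.

And the contact at the substituted carbon? In the same structure stands N7-C2 at 2.21 Å. On this second distance, the forecast of 2.45 Å for N7-C2 came out 0.24 Å too long.

A length alone does not tell how much of a bond is there, so a measure of bonding is needed, and it has to be defined: the charges are IAO charges and the bond orders are of Wiberg's kind, in the IAO basis, at B3LYP-D3(BJ)/def2-SVP. By that measure, the bond order of N9-C1 at the transition state, 0.37, is larger than that of N7-C2, 0.31. Within the alkene the computed structure shows a bond order of 1.48 for C1-C2 at the transition state. How is the motion along the imaginary mode shared between the two contacts? Here of the stretching of the two forming bonds in the imaginary mode, N9-C1 makes up 47%, and of the stretching of the two forming bonds in the imaginary mode, N7-C2 makes up 53%.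

Which way does the charge go between the molecules? In the orbital energies, the gap from the HOMO of partner A to the LUMO of partner B at B3LYP-D3(BJ)/def2-SVP, 7.8 eV, is larger than the gap from the HOMO of partner B to the LUMO of partner A at B3LYP-D3(BJ)/def2-SVP, 4.5 eV. At the saddle point partner A has taken up 0.08 e of charge at the transition state.

How far along is the ring closure? N9-C1 stands at 38% of its change in bond order at the transition state, and N7-C2 stands at 33% of its change in bond order. On average the two forming bonds stand at 35% of their change in bond order. As to the place of the saddle point on the path, the blind forecast that the transition state would be central does not hold: the transition state is early.

There remains the height, and a height needs a convention before it means anything: unless something else is named, an energy here is an electronic energy at ωB97M-V/def2-TZVP on geometries from B3LYP-D3(BJ)/def2-SVP in the gas phase, and a barrier is counted from the complex of the two partners. What does it cost to bring each molecule into shape? The 22.9 kcal/mol of electronic energy to distort partner A, the 9.9 kcal/mol of electronic energy to distort partner B and the electronic interaction energy of -21.4 kcal/mol between them add up to the barrier of 11.4 kcal/mol in electronic energy above the separated molecules at B3LYP-D3(BJ)/def2-SVP in the gas phase. What lies at the far end of the path? The ring closure comes with a reaction energy of -23.1 kcal/mol in electronic energy between the minima at the two ends of the path at ωB97M-V/def2-TZVP//B3LYP-D3(BJ)/def2-SVP in the gas phase. Counted from the complex, the climb amounts to a barrier of 27.4 kcal/mol in electronic energy above the complex of the two partners at ωB97M-V/def2-TZVP//B3LYP-D3(BJ)/def2-SVP in the gas phase. The blind forecast of 17.0 kcal/mol for the barrier in electronic energy above the complex of the two partners at ωB97M-V/def2-TZVP//B3LYP-D3(BJ)/def2-SVP in the gas phase came out 10.4 kcal/mol too low.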